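I start with the bonds in `[CH:4]#[N+:5][NH-:8].Fc1cccc([CH:9]=[O:3])c1>>Fc1cccc([C@H:9]2[NH:8][N:5]=[CH:4][O:3]2)c1`. C4-O3 has to form. N8-C9 has to form. O3-C9 drops to a single bond. C4-N5 is drawn triple on the left and double on the right. Nothing is cut outright in the drawing. The step drawn here, read from left to right, is a 1,3-dipolar cycloaddition of a nitrile imine to a carbonyl group. Partner A is `[CH:4]#[N+:5][NH-:8]`, which bears C4, N5 and N8, and partner B is `[O:3]=[CH:9]c1cccc(F)c1`, which bears O3 and C9.

Next, the neighbours of the reacting atoms. C4 carries one hydrogen, and so does N8. N5 sits between them with the formal plus charge, and N8 holds the formal minus. C9 carries one hydrogen and a benzene ring, with the fluorine meta to C9. The new ring has five atoms: C4, N5, N8, C9 and O3. I write down what is open. Do the new bonds close in one stage or in several? How far has each come at the saddle point? Which partner gives electrons? How high is the climb?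

I take the path now. The path has a single stage. The saddle point carries a single imaginary frequency of 417i cm-1. The optimised structure has 2.03 Å for C4-O3 and 2.18 Å for N8-C9 at the transition state. Where do these distances end up? The path finishes with a C4-O3 distance of 1.36 Å at the product end of the path and an N8-C9 distance of 1.47 Å.

Now I turn to bond orders. The bond orders are of Wiberg's kind, in the IAO basis and the charges are IAO charges, at B3LYP-D3(BJ)/def2-SVP. How do the new bonds compare? The bond order of C4-O3 at the transition state, 0.29, and that of N8-C9, 0.32, are about the same. In the calculation, the two forming bonds have made 29% of their change in bond order on average at the transition state. This is an early transition state. And the bonds that were already there? They stand at a C4-N5 bond order of 2.17 at the transition state, an O3-C9 bond order of 1.55 and an N5-N8 bond order of 1.39. Who gives electrons? Partner A has given up 0.14 e of charge at the transition state, and partner B has taken up 0.14 e of charge at the transition state.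

Only now do I ask for the height of the climb. Here the level is ωB97M-V/def2-TZVP//B3LYP-D3(BJ)/def2-SVP in the gas phase, energies are told in electronic energy and a barrier is measured from the separated molecules, save where something else is named. The computed answer is an 8.0 kcal/mol barrier at ωB97M-V/def2-TZVP//B3LYP-D3(BJ)/def2-SVP in the gas phase, in electronic energy, above the separated molecules. My next question is the price of bending each partner into shape. The 17.9 kcal/mol of electronic energy to distort partner A, the 5.0 kcal/mol of electronic energy to distort partner B and the electronic interaction energy of -16.5 kcal/mol between them add up to the barrier of 6.4 kcal/mol in electronic energy above the separated molecules at B3LYP-D3(BJ)/def2-SVP in the gas phase. Which pairing of frontier orbitals has the narrow gap? The gap from the HOMO of partner A to the LUMO of partner B at B3LYP-D3(BJ)/def2-SVP, 4.4 eV, is smaller than the gap from the HOMO of partner B to the LUMO of partner A at B3LYP-D3(BJ)/def2-SVP, 6.6 eV. One question remains: where does the step end? It closes with a -53.5 kcal/mol reaction energy at ωB97M-V/def2-TZVP//B3LYP-D3(BJ)/def2-SVP in the gas phase, in electronic energy, between the separate, relaxed molecules of the two sides.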